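`C1CC([C:6]#[C:8][CH2:2][O:9][CH:1]=[CH2:4])C1`

Notes to self, groups on the reacting atoms: a cyclobutyl ring sits on the alkyne carbon C6, and the other alkyne carbon, C8, carries the methylene C2. O9 links C2 to a vinyl group, with C1 bearing one hydrogen and C4 as the methylene end. The reaction as drawn: `C1CC([C:6]#[C:8][CH2:2][O:9][CH:1]=[CH2:4])C1>>C1CC([C:6]([CH2:4][CH:1]=[O:9])=[C:8]=[CH2:2])C1`. As drawn, from left to right, this step is a propargyl Claisen-type [3,3]-sigmatropic rearrangement to an allene.

The reactant is an ether with two arms on O9: the propargyl arm running C2, C8, C6 and the vinyl arm running C1, C4. C6 and C8 bear no hydrogen, and C2 bears two. The cyclobutyl ring has four carbons, none of them labelled, and the one attached to C6 bears one hydrogen. No bond of that ring changes.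

One bond forms: C4-C6, joining the methylene end of the vinyl group to the alkyne carbon that holds the cyclobutyl ring. One bond breaks: O9-C2, which parts the propargyl arm from the oxygen. C1-O9 rises to a double bond and C4-C1 drops to a single bond. On the other arm, C8-C6 goes from triple to double and C2-C8 rises to a double bond. At the saddle point the reacting atoms form a ring of six atoms, in the sequence C4, C6, C8, C2, O9, C1.

New in the product: an allene running C6, C8, C2, with C2 as its methylene end, and an aldehyde group at C1, with O9 as its oxygen. C4 is now a methylene bridge between the aldehyde carbon C1 and C6, and C6 bears the cyclobutyl ring, C4 and C8.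

Electronic energies in the gas phase, barriers from the reactant at its lowest located minimum; both levels on geometries from B3LYP-D3(BJ)/def2-SVP. Between M06-2X/def2-TZVP and ωB97M-V/def2-TZVP this step's barrier moves by -1.4 kcal/mol: from 33.7 kcal/mol to 32.3 kcal/mol. For that change the class's median is -1.2 kcal/mol over 112 steps computed alike; eight of ten lie between -1.8 kcal/mol and -0.9 kcal/mol; this step lies inside that span. A next step of this class computed alike: its barrier at M06-2X/def2-TZVP plus the class's median, give or take 0.6 kcal/mol, is what to expect at ωB97M-V/def2-TZVP: it held in eight of ten or more of these steps. For this step too the sum came within the allowance: 32.5 kcal/mol, 0.2 kcal/mol from its barrier at ωB97M-V/def2-TZVP; without the median added the miss is 1.4 kcal/mol; this step is one of the 112 steps counted.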